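Which bonds change in the step below, and how high is its barrier? As drawn in `N[C:3](C[CH2:5][C:1](=O)O)=[C:2](O)O>>N[C:3]1([C:2](O)(O)[C:1](=O)O)C[CH2:5]1`, a double bond joins C3, which bears an amino group, to C2, which bears two hydroxyl groups, and C1 is the carbon of a carboxylic acid group. Two carbon-carbon bonds form, a carbon-carbon bond breaks and a carbon-carbon double bond becomes a single bond: this step and the other members of its class, steps that start from one molecule, taken from a public data set and computed anew, share this pattern of bonds. In the steps of one class the same bonds change and the same ones share an atom; the members have at most 10 non-hydrogen atoms.

The reactant `N[C:3](C[CH2:5][C:1](=O)O)=[C:2](O)O` is an open chain of five carbons with C2 and C1 at its ends. All four positions on its double bond are taken: the nitrogen and the chain on C3, the two oxygens on C2. One unlabelled methylene group stands next to C3 along the chain. C5, a second methylene carbon, stands between that group and C1. C3 and C5 are two bonds apart through the unlabelled methylene group, and C2 and C1 are four bonds apart along the chain. C1 carries a carbonyl oxygen and a hydroxyl group, and its only bond to carbon in the reactant is C5-C1.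

In the step, C5-C1 breaks, and the carboxylic acid group is parted from the methylene carbon that held it. C2-C1 forms, and C5-C3 forms. C2-C3 drops to a single bond. At the saddle point, the reacting atoms C5, C3, C2 and C1 form a ring of four atoms.

The product `N[C:3]1([C:2](O)(O)[C:1](=O)O)C[CH2:5]1` holds a new ring of three carbons, made of C3, C5 and the unlabelled methylene group. C3 now bears the amino group and C2, and C2 bears the hydroxyl groups and the carboxylic acid group.

In this class one molecule passes through the saddle point; level, geometries and harmonic frequencies: B3LYP-D3(BJ)/def2-SVP, gas phase; both barriers count from the minimum at the reactant end of the path. Vibrations keep half a quantum each even at absolute zero: the zero-point energy; its change on the way to the saddle point goes into the barrier. This step's barrier is 56.9 kcal/mol in electronic energy and 55.0 kcal/mol with zero-point energy: a correction of -1.9 kcal/mol. The class is counted over 257 steps: their median correction is -2.0 kcal/mol, and four in five of them fall between -3.1 kcal/mol and -1.3 kcal/mol; the step told here lies inside that range. For a further step of the class: its electronic barrier less 2.0 kcal/mol, margin 1.1 kcal/mol: enough in at least four of five counted steps. 56.9 kcal/mol less 2.0 kcal/mol leaves 54.9 kcal/mol; computed: 55.0 kcal/mol; the gap, 0.1 kcal/mol, lies inside the margin.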